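`CC(=O)N(C)[C:5]1=[CH:1][C:6](=[O:2])[C:3](=[O:4])[O:7]1>>CC(=O)N(C)[C:5]([CH:1]=[C:6]=[O:2])=[O:7].[C-:3]#[O+:4]`

`C[Si](C)(C)[C:5]1=[CH:1][C:6](=[O:2])[C:3](=[O:4])[O:7]1>>C[Si](C)(C)[C:5]([CH:1]=[C:6]=[O:2])=[O:7].[C-:3]#[O+:4]`

Each of the two reactions drawn here, read from left to right, is a loss of carbon monoxide from a furan-2,3-dione to an alpha-oxoketene.

The acetyl(methyl)amino member and the trimethylsilyl member share one core, a five-membered ring of four carbons and one oxygen. Starting from the ring oxygen O7, the ring runs to C3, a carbonyl carbon bearing O4, then to C6, a second carbonyl carbon bearing O2, then to C1, which carries the one ring hydrogen, and on to C5, which is double-bonded to C1 and singly bonded back to O7. In both members two bonds break, O7-C3 and C3-C6, and no new bond joins atoms that were apart. C3 departs with O4 as carbon monoxide, C3-O4 rising to a triple bond, and the ring is open. In the chain that remains, O7-C5 rises to a double bond, C1-C5 drops to a single bond, and C6-C1 rises to a double bond. C5 is now a carbonyl carbon, and C1, C6 and O2 make up the ketene end of the alpha-oxoketene. The one group that is changed stands on C5: the acetyl(methyl)amino group, bound through its nitrogen, or the trimethylsilyl group, bound through its silicon. C5 is an end of neither breaking bond; it is the direct neighbour of O7, and it keeps this group in the product.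

Every barrier below is an electronic energy at B3LYP-D3(BJ)/def2-SVP; a barrier means, for both members, the height above the reactant at its lowest located minimum; one set of geometries, from the gas phase, serves both media; two barriers that lie 1.0 kcal/mol or less apart count as too close to call. The acetyl(methyl)amino member comes to a barrier of 23.6 kcal/mol in the gas phase, the trimethylsilyl member to one of 29.7 kcal/mol, a gap of 6.1 kcal/mol with the acetyl(methyl)amino member as the lower. In a conductor-like polarizable continuum model of acetonitrile, the acetyl(methyl)amino member has a barrier of 27.8 kcal/mol and the trimethylsilyl member one of 33.1 kcal/mol: the acetyl(methyl)amino member has the lower one, by 5.3 kcal/mol. Set against the gas phase, the conductor-like model of acetonitrile moves the acetyl(methyl)amino member's barrier by +4.2 kcal/mol and the trimethylsilyl member's by +3.4 kcal/mol; the gap between the two, counted as the trimethylsilyl member's barrier less the acetyl(methyl)amino member's, changes from +6.1 kcal/mol to +5.3 kcal/mol, by 0.8 kcal/mol. Among 345 counted pairs that 238 reactions of the class form, the same change of medium moves a barrier by 3.0 kcal/mol in the median and a pair's gap by 0.4 kcal/mol, sizes without sign; eight of ten gaps move by 0.9 kcal/mol or less; the order that is called in the gas phase, in 196 pairs, stands in the conductor-like model of acetonitrile in 183, is turned round in none and is too close to call in 13; the count holds this pair too. Where a further pair of the class comes in, the gap in the conductor-like model of acetonitrile is estimated as the gap in the gas phase, plus or minus 0.9 kcal/mol in eight cases of ten; against a gap's 0.4 kcal/mol, a barrier's own median move is 3.0 kcal/mol: twice as much or more; these numbers leave aside how near the continuum model comes to the truth. With 0.8 kcal/mol, the move of this pair's gap lies within the 0.9 kcal/mol that eight of ten keep; the order of the two holds, with the acetyl(methyl)amino member the lower in the gas phase as in the conductor-like model of acetonitrile.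

How often such an estimate holds was counted on some computed cases of the class; for further cases it may hold less often.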